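Two paths, one starting pair. I have `o1[cH:2][cH:8][cH:3][cH:4]1` and `C/[CH:6]=[CH:1]/C=O` in front of me, and both paths start from exactly these two molecules. What differs between them? The name: one path is exo and ends at `C[C@H]1[C@H](C=O)[C@H]2C=C[C@@H]1O2`, the other is endo and ends at `C[C@@H]1[C@@H](C=O)[C@H]2C=C[C@@H]1O2`.

I read the atoms. The first molecule is a ring of five atoms, one oxygen and four carbons. C2 and C4 both touch the oxygen. C8 and C3 complete the ring, with C8 on C2 and C3 on C4. The second molecule is a short chain. C6 carries the methyl group, C1 carries the aldehyde group, and C6-C1 is the double bond.

Now the bonds. Two bonds form on either path. C2-C6 is a new bond. C4-C1 is a new bond. C6-C1 drops to a single bond. C8-C3 rises to a double bond. C2-C8 and C3-C4 each drop to a single bond. The oxygen stays on C2 and C4, as a bridge across the new carbon ring. Both paths share this list of bonds. The two products have the same connections and differ in the drawn stereo at C6 and C1. At each transition state the reacting atoms form a ring of six atoms, and in each the aldehyde group is s-cis to the reacting C6-C1 double bond.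

I have three open questions. How high is each barrier? What separates the two transition states? Do the two products lie apart in energy? I take them one at a time, and I begin with the transition states themselves.

By bond order is meant the Wiberg bond order in the IAO basis, by charge the IAO charge, at B3LYP-D3(BJ)/def2-SVP. I start with exo and ask how far each new bond has come. C2-C6 has covered 59% of the way to its product bond order at the exo transition state, and C4-C1 has covered 31% of the way to its product bond order. Now endo, with the same two bonds and the same question. C2-C6 has covered 64% of the way to its product bond order at the endo transition state, and C4-C1 has covered 26% of the way to its product bond order.

Next I want the heights. Energies are given in electronic energy at ωB97M-V/def2-TZVP//B3LYP-D3(BJ)/def2-SVP in the gas phase, unless something else is named, and a barrier is counted from the separated molecules. I put the two paths side by side, and from the exo path to the endo path the barrier in electronic energy above the separated molecules at ωB97M-V/def2-TZVP//B3LYP-D3(BJ)/def2-SVP in the gas phase goes down by 1.1 kcal/mol, from 22.0 kcal/mol to 20.9 kcal/mol. The endo path is favoured over the exo path, of the paths computed.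

What sets the two transition states apart? I take the exo structure and ask which new bond has come further. At the exo transition state, C2-C6 is further along than C4-C1. I ask the same of the endo structure. At the endo transition state, C4-C1 is less advanced than C2-C6. And where does each transition state stand on its path? The transition state is central in both paths.

Now the four carbons that take new bonds, C2, C4, C6 and C1. What charge does each carry? The two paths are about the same in the charge on C2, the charge on C4, the charge on C6 and the charge on C1, all at the transition state.

That leaves the two products. Do their energies stand apart? The reaction energy in electronic energy between the separate, relaxed molecules of the two sides at ωB97M-V/def2-TZVP//B3LYP-D3(BJ)/def2-SVP in the gas phase on the exo path, -9.5 kcal/mol, and that on the endo path, -8.9 kcal/mol, are about the same.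

One last pair of barriers remains to place. The barrier in electronic energy above the separated molecules at B3LYP-D3(BJ)/def2-SVP in the gas phase on the exo path, 18.2 kcal/mol, is higher than that on the endo path, 16.3 kcal/mol.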